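A: A furan ring and an oxazole ring flank the amide link of this molecule: `c1(-c2ccccc2)[c:5](oc(-c2ccccc2)n1)[NH:8][C:7]([c:1]1[cH:6]cc([o:3]1)[N+](=O)[O-])=[O:4]`

B: On the furan side, C7 is bonded to the ring carbon C1, and C1 sits between the ring oxygen O3 and the ring carbon C6. O3 leads on to the ring carbon that carries the nitro group.

A: On the other side, N8 is bonded to the ring carbon C5 of the oxazole. That ring carries a phenyl group on the carbon next to C5 and another phenyl group on the carbon between its oxygen and its nitrogen.

B: Where do the shapes and energies come from here?

A: OrbMol v2 (a neural network potential) supplied both geometries and energies.

B: And what moves?

A: The motion is a turn around the carbon-nitrogen bond of an N-aryl amide. C7 holds O4 and C1, while N8 holds H8 and C5, and these are the atoms to follow.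

B: The drawing leaves several things open. Which neighbour of N8 ends up beside O4? Does N8 keep its shape on the way? Do the rings stay still while the amide turns? What happens between H8 and O3? And what does the crossing cost?

A: Start with the neighbours. C5 and H8 trade places: C5 is on the side of O4 in the first minimum, H8 in the second minimum. The dihedral angle O4-C7-N8-H8 goes from about 175° through 67° at the transition state to about 0°. In the first minimum the torsion O4-C7-N8-C5 is about 0°, at the transition state -61°, in the second minimum about 160°. At the saddle point C5 and H8 straddle the carbonyl plane and lean toward O4.

B: What do the bonds at the carbonyl carbon do?

A: In the first minimum C7-N8 is 1.37 Å, at the transition state 1.45 Å, in the second minimum 1.38 Å. C7-O4 runs from 1.21 Å through 1.20 Å at the saddle to 1.21 Å. C7-C1 passes from 1.48 Å through 1.47 Å at the transition state to 1.49 Å.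

B: And the shape at N8?

A: In the first minimum the sum of the three bond angles at N8 is 360°, at the saddle point about 335°, in the second minimum 357°.

B: What about the rings?

A: The group joined through N8-C5 turns as well. C7-C1 turns as well on the way. At the transition state the twist about C7-C1 (zero when flat) comes to about 10°; it is about 0° in the first minimum and about 40° in the second minimum.

B: And H8 with O3?

A: At the saddle point H8···O3 is 3.3 Å; it is 2.3 Å in the first minimum and 4.3 Å in the second minimum.

B: What stands behind the energies?

A: The potential approximates ωB97M-V in def2-TZVPD.

B: Then give me the cost.

A: Barriers start from the starting minimum, in gas-phase electronic energy. The crossing takes a 14.1 kcal/mol barrier. One starting conformer underlies the barrier.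

B: Where does the path end?

A: Counted from the start, the final form is 1.1 kcal/mol higher. The same profile gives 13.0 kcal/mol for the reverse step.

B: Was every route mapped?

A: Only one of the two ways over the top was calculated.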